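Start with what sits on the reacting atoms. In `[CH:3]#[N+:9][NH-:5]` the carbon end C3 carries one hydrogen, the middle nitrogen N9 bears the formal positive charge, and the far nitrogen N5 carries one hydrogen and the formal negative charge. In `CO[C:1](C)=[CH2:8]` the alkene carbon C1 holds a methoxy group and a methyl group, while C8 is a plain methylene end. The product `CO[C@@:1]1(C)[NH:5][N:9]=[CH:3][CH2:8]1` tells how the two are joined. The bond C3-C8 forms and the bond N5-C1 forms, so the nitrogen goes to the carbon that carries the methoxy group. The bond C8-C1 drops to a single bond, and the bond C3-N9 drops from a triple to a double bond. At the saddle point the reacting atoms form a ring of five atoms.

How high is the climb to that ring? And which of the several numbers that go by the name of barrier is the one being quoted? A convention is needed before any value appears: the level is ωB97M-V/def2-TZVP//B3LYP-D3(BJ)/def2-SVP in the gas phase and the energies are given in electronic energy, unless something else is named; a barrier is counted from the separated molecules.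

For the bare climb the calculation finds a barrier of 10.3 kcal/mol in electronic energy above the separated molecules at ωB97M-V/def2-TZVP//B3LYP-D3(BJ)/def2-SVP in the gas phase. The vibrations come next. With them included at their resting level, the result is a barrier of 11.4 kcal/mol in electronic energy with zero-point energy above the separated molecules at ωB97M-V/def2-TZVP//B3LYP-D3(BJ)/def2-SVP in the gas phase. What does the thermal correction do to this? Here going from electronic energy to enthalpy at B3LYP-D3(BJ)/def2-SVP in the gas phase moves the barrier, counted from the separated molecules, by 0.7 kcal/mol, which counts as about the same.

Then comes the quantity that a rate depends on. The free energy of activation is the gap in free energy between the transition state and the starting materials, with both the heat content and the entropy term at the chosen temperature counted in. For this cycloaddition, going from electronic energy to free energy (harmonic, 1 atm) at B3LYP-D3(BJ)/def2-SVP in the gas phase raises the barrier, counted from the separated molecules, by 11.6 kcal/mol. Placed on the refined energy, that is a barrier of 21.9 kcal/mol in free energy (harmonic, 1 atm) above the separated molecules at ωB97M-V/def2-TZVP//B3LYP-D3(BJ)/def2-SVP in the gas phase.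

Two choices remain inside the free energy. One is how the softest vibrations are handled, and the computed value with the other treatment is a barrier of 22.7 kcal/mol in free energy (low modes after Grimme, 1 atm) above the separated molecules at ωB97M-V/def2-TZVP//B3LYP-D3(BJ)/def2-SVP in the gas phase. The other choice is the standard state to which the two separate molecules are referred. With the softest vibrations still treated that way, the change of standard state leaves a barrier of 20.8 kcal/mol in free energy (low modes after Grimme, 1 M) above the separated molecules at ωB97M-V/def2-TZVP//B3LYP-D3(BJ)/def2-SVP in the gas phase.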